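Student: How does the propyl group get from the carbon of the cyano group to its nitrogen, and how high is the climb?

Start with what the drawing shows. The reactant `CC[CH2:4][C:9]#[N:2]` is a straight chain. An ethyl group sits on the methylene carbon C4, and C4 is bonded to C9, the carbon of the cyano group, which is triply bonded to the terminal nitrogen N2. In the product `CC[CH2:4][N+:2]#[C-:9]` the same methylene carbon is bonded to N2, nitrogen carries a formal positive charge, and C9 is terminal with a formal negative charge. Two bonds change. C4-C9 breaks, and C4-N2 forms. The three reacting atoms C4, C9 and N2 make up a ring of three atoms at the transition state, while the ethyl group takes part in none of the bonds that change.

What would one expect from the structures alone? The forecaster reasoned that C4 would bridge the carbon-nitrogen triple bond, and it reasoned that this triple bond would stay intact, so the shift should be a single event. The forecaster pictured the migrating carbon roughly bisecting the triple bond at the top of the climb, which is what a central transition state would look like. The forecaster argued that the loss of the old bond to C9 would run ahead of the gain of the new bond to N2. The forecaster held that bridging a triple bond with an alkyl carbon should be costly, since bonding would be lost in the bridged arrangement.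

Now walk along the path. Two conventions come in here. For the energies, what follows is electronic energy at B3LYP-D3(BJ)/def2-SVP in the gas phase wherever nothing else is named, with each barrier counted from the minimum at the reactant end of the path. For the bonds, the bond orders are of Wiberg's kind, in the IAO basis.

Look at where C4 stands relative to its two partners near the start of the stretch: 2% into the stretch of the path in which the bonds change, the electronic energy at B3LYP-D3(BJ)/def2-SVP in the gas phase stands at 38.8 kcal/mol above the minimum at the reactant end of the path; C4-N2 is 2.25 Å long (bond order 0.06), C4-C9 is 1.54 Å long (0.97).

Next, where does the top of the path lie? The calculation places it so that the transition state comes at 43% of the stretch of the path in which the bonds change. On its position, the blind forecast that the transition state would be central holds: judged by how far the bond changes have come, the transition state is central.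

How high is that top? The calculation gives a barrier of 63.6 kcal/mol in electronic energy above the minimum at the reactant end of the path at B3LYP-D3(BJ)/def2-SVP in the gas phase. With the energy taken on the same geometries at a second level, it gives a barrier of 58.4 kcal/mol in electronic energy above the minimum at the reactant end of the path at ωB97M-V/def2-TZVP//B3LYP-D3(BJ)/def2-SVP in the gas phase. On the height, the blind forecast of 60.0 kcal/mol for the barrier in electronic energy above the minimum at the reactant end of the path at B3LYP-D3(BJ)/def2-SVP in the gas phase came out 3.6 kcal/mol too low.

Beyond the top, look again at the two distances from C4 and at what holds it to each partner: 73% into the stretch of the path in which the bonds change, the electronic energy at B3LYP-D3(BJ)/def2-SVP in the gas phase stands at 53.2 kcal/mol above the minimum at the reactant end of the path; C4-N2 is 1.60 Å long (bond order 0.78), C4-C9 is 2.06 Å long (0.20).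

Do the two bonds change in separate phases of the path? On that, the blind forecast that the path would run in one stage holds: along the path the bonds change in one stage.

That leaves the sequence of the two bonds within the stretch. The calculation finds that C4-C9 is half changed at 43% of the stretch of the path in which the bonds change, and that C4-N2 is half changed at 49% of that stretch. On the sequence, the blind forecast that C4-C9 would change before C4-N2 along the path has the numbers leaning for it: they put C4-C9 ahead, though not by enough on every measure for a firm call.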